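The drawn reaction is `C1CCN(C(/[CH:8]=[CH:2]/c2ccccc2)=O)CC1.[CH:6]1C[CH:3]=[CH:1][CH:7]=1.c1c(C(F)(F)F)cc(cc1NC(=S)NC1CCCCC1)C(F)(F)F>>c1cccc([C@H:2]2[C@H:3]3C[C@H:6]([CH:7]=[CH:1]3)[C@@H:8]2C(N2CCCCC2)=O)c1.FC(c1cc(cc(c1)C(F)(F)F)NC(=S)NC1CCCCC1)(F)F`. In the substrate the double bond C8-C2 carries the carbonyl group on C8 and a phenyl group on C2, and a piperidine ring sits on the amide nitrogen. The cyclopentadiene has the double bonds C3-C1 and C7-C6, and a methylene group joins C3 and C6 in the ring. The aryl cyclohexyl thiourea stands on both sides of the arrow, drawn the same. Between the two sides, C2-C3 forms and C8-C6 forms. C8-C2 turns into a single bond, as do C3-C1 and C7-C6, and C1-C7 turns into a double bond. This is a Diels-Alder reaction of an unsaturated carbonyl compound with a thiourea beside it.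

The forecaster had the structures, the bonds that change, the method and the questions, but no number. The forecaster judged the substrate a poor partner for the cyclopentadiene. It reasoned that a tertiary amide should be a weak acceptor because the nitrogen lone pair would feed the carbonyl group. The phenyl group on C2 would lose its conjugation with the alkene, and the piperidine ring might twist the amide out of plane. All of this should raise the barrier. The forecaster argued that the thiourea should win back part of this cost, since binding through its two nitrogen-hydrogen groups to the carbonyl oxygen would make the carbonyl group a better acceptor. For the shape of the transition state, the forecaster reasoned that the carbonyl group would polarize the alkene and make C2 the electrophilic end. The bond from C2 to C3 should therefore be ahead of the bond from C8 to C6. The phenyl group on C2 was expected to moderate that difference. The forecaster expected C2-C3 to be the short one of the two lengths and C8-C6 the long one.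

The energies and coordinates were taken from OrbMol v2, a neural network potential. The potential was built to copy ωB97M-V/def2-TZVPD. A small network taught on like steps at the potential's target DFT level corrected geometries and energies alike. The zero is the path's first minimum, in gas-phase electronic energy; in that minimum the molecules lie together as one complex. The step has a 19.8 kcal/mol barrier. The blind forecast of 22.0 kcal/mol for the barrier lay 2.2 kcal/mol too high. Overall the computation shows a reaction energy of -20.2 kcal/mol, between the minima at either end, where the products stay together as one complex. The barrier is counted from a single conformer and arrangement of the partners, and a lower one is not ruled out.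

Next come the bonds themselves. The bond orders are of Wiberg's kind, by GFN2-xTB. The alkene carbons show a C8-C2 bond order of 1.43 at the saddle. The cyclopentadiene carbons show a C3-C1 bond order of 1.44, a C1-C7 bond order of 1.41 and a C7-C6 bond order of 1.47. The two new bonds show a C2-C3 bond order of 0.35 and a C8-C6 bond order of 0.29.

The lengths of these new bonds remain. The optimised structures have C2-C3 of length 1.57 Å at the path's end and C2-C3 at 2.13 Å at the saddle. The forecast of 2.08 Å for C2-C3 turned out 0.05 Å too short. For the other new bond they have C8-C6 measuring 1.57 Å at the end of the path and C8-C6 at 2.27 Å at the saddle. The guess of 2.45 Å for C8-C6 was 0.18 Å too long. A hydrogen bond that is not drawn joins a hydrogen on nitrogen of the aryl cyclohexyl thiourea to a carbonyl oxygen at all three points. Not drawn is a hydrogen bond at all three points, from another hydrogen on nitrogen of the aryl cyclohexyl thiourea to a carbonyl oxygen. The carbonyl group on the alkene lies under the diene (endo), and the other approach is not told here.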